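Which bonds change in the step `C[C:1]1(C)[C@H:5](C)[C@@:4]1(C)[C:7](=O)O>>C[C:1](C)([C:7](=O)O)/[C:4](C)=[CH:5]/C`, and what does its class say about its barrier? The reactant `C[C@H:5]1[C:1](C)(C)[C@:4]1(C)[C:7](=O)O` is a substituted cyclopropane: C4 carries a carboxyl group and a methyl group, C1 next to it carries two methyl groups, and C5 carries one methyl group and one hydrogen. The product `C/[CH:5]=[C:4](\C)[C:1](C)(C)[C:7](=O)O` is an open-chain unsaturated carboxylic acid of the same composition. Steps of two public data sets, computed anew, with the same pattern of forming, breaking and order-changing bonds between the same elements make up its class. Four carbon atoms take part: the ring atoms C1, C4 and C5, and C7, the carboxyl carbon. In the reactant C7 is bonded to C4, and C1 has four carbon neighbours: its two methyl carbons, C4 and C5. C4 also has four carbon neighbours, and C5 is the one ring atom with a hydrogen on it. Two bonds break and one forms. C4-C7 breaks and C1-C7 forms, which carries the carboxyl group from C4 across to C1. C1-C5 breaks, and this opens the ring. C4-C5 rises to a double bond. At the saddle point the reacting atoms form a ring of four atoms. No hydrogen changes its carbon, the four methyl groups stay where they are, and the hydroxyl group and the carbonyl oxygen stay on C7. What is new in the product is the bond from C1 to the carboxyl carbon and the double bond between C4 and C5: C1 again has four carbon neighbours, with C7 in the place of C5, C4 bears its methyl group beside the double bond, and C5 bears its methyl group and its hydrogen. Barriers from the minimum at the reactant end of the path, in electronic energy, in the gas phase, on geometries optimised at B3LYP-D3(BJ)/def2-SVP. Between B3LYP/def2-SVP and B3LYP-D3(BJ)/def2-SVP this step's barrier moves by -0.4 kcal/mol: from 81.4 kcal/mol to 81.0 kcal/mol. For that change the class's median is -0.5 kcal/mol over 413 steps computed alike; eight of ten lie between -1.3 kcal/mol and +0.1 kcal/mol; this step lies inside that span. The class's median move, -0.5 kcal/mol, is small: what counts on a next step of this class computed alike is the allowance: the barrier at B3LYP/def2-SVP with the median added came within 0.8 kcal/mol of the barrier at B3LYP-D3(BJ)/def2-SVP in eight of ten or more of these steps. On this step itself 81.4 kcal/mol with the median added gives 80.9 kcal/mol, 0.1 kcal/mol from the 81.0 kcal/mol at B3LYP-D3(BJ)/def2-SVP: within that allowance; without the median added the miss is 0.4 kcal/mol; this step is itself among the 413 steps counted.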